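Which groups sit on the reacting atoms of `COC(=O)C[N+:3]([BH-:7](C)C)=[CH2:8]>>COC(=O)C[N:3]([B:7](C)C)[CH3:8]`? On the left, N3 carries a formal positive charge and has three neighbours: B7, the methylene end C8, joined to it by a double bond, and a methylene carbon that bears the methyl ester group. B7 carries a formal negative charge and bears two methyl groups and the hydrogen H7. C8 bears two hydrogens besides its link to N3. B7 and C8 are both bonded to N3 and have no bond to each other.

As drawn, from left to right, this step is a hydride shift from boron to carbon in the Lewis adduct of a borane and an imine. The step starts from the Lewis adduct of the borane and the imine, and the B-N bond stays; the saddle point and the path are computed here for that adduct alone, in the gas phase.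

Which bonds change between the named atoms? B7-H7 breaks and H7-C8 forms in the same step. C8-N3 drops to a single bond.

What is new on the right? The new bond H7-C8 makes C8 a methyl carbon with three hydrogens. N3 and B7 are both neutral as drawn, and B7 now bears its two methyl groups and N3 and has no hydrogen.

Measured from the reactant at its lowest located minimum, the two barriers share one level, B3LYP-D3(BJ)/def2-SVP in the gas phase, which also gave geometries and harmonic frequencies; in this class one molecule passes through the saddle point. The energy that vibrations keep at absolute zero, the zero-point energy, differs between starting point and saddle point: that difference is added to the electronic barrier. In electronic energy the barrier is 27.3 kcal/mol, with zero-point energy 25.8 kcal/mol: this step's correction comes to -1.5 kcal/mol. In the 108 steps counted for this class the median correction is -1.4 kcal/mol, four in five from -1.7 kcal/mol to -0.9 kcal/mol; this step's correction lies inside that range. An estimate for a further step of the class: its electronic barrier with 1.4 kcal/mol taken off, give or take 0.5 kcal/mol; at least four counted steps in five bear that out. On this step the rule predicts 25.9 kcal/mol, the calculation finds 25.8 kcal/mol, 0.1 kcal/mol away, inside the margin.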